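`C=C/[CH:4]=[N+:6](/C)[O-:1].C[N:5]=[CH2:7]`

Two new bonds have to be made in this step, C4-N5 and O1-C7, and each of them links one molecule to the other. Two drawn double bonds are given up as well: C4-N6 drops to a single bond, and N5-C7 drops to a single bond. No atom leaves either molecule. The reaction as drawn is `C=C/[CH:4]=[N+:6](/C)[O-:1].C[N:5]=[CH2:7]>>C=C[C@@H:4]1[N:6](C)[O:1][CH2:7][N:5]1C`. The step drawn here, read from left to right, is a 1,3-dipolar cycloaddition of a nitrone to an imine.

In the left-hand molecule C4 carries a hydrogen and a vinyl group and is doubly bonded to N6. N6 bears a methyl group and a formal positive charge, and it is singly bonded to O1, which bears a formal negative charge. The atoms C4, N6 and O1 thus make a chain of three, and the second molecule is received at both of its ends. That second molecule has a double bond between N5, which bears a methyl group, and C7, a methylene end. N5 bonds to C4 and C7 bonds to O1, so the chain of three and the pair close up into one ring. Around that ring the atoms of the drawn product run C4, N6, O1, C7, N5: a five-membered ring with no double bond in it and no formal charge on any atom. The vinyl group stays on C4, which is drawn as a stereocentre with hydrogen, vinyl, N5 and N6 around it. The two methyl groups stay on N5 and N6.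

Two conventions serve for what comes next. Unless something else is named, an energy here is an electronic energy at B3LYP-D3(BJ)/def2-SVP in the gas phase, and a barrier is counted from the complex of the two partners. By bond order is meant the Wiberg bond order in the IAO basis. Along the path the bonds change in one stage.

Along C4-N5 and O1-C7, the two bonds in the making, at 51% of the stretch of the path in which the bonds change the electronic energy at B3LYP-D3(BJ)/def2-SVP in the gas phase is 22.3 kcal/mol above the complex of the two partners, with C4-N5 at 2.18 Å (bond order 0.30), O1-C7 at 1.93 Å (0.43). Where does the transition state lie on this path? The transition state comes at 58% of the stretch of the path in which the bonds change. How far have the two forming bonds changed there? The two forming bonds have made 47% of their change in bond order at the transition state, on average: by that measure (under 40% early, over 60% late) it is central; where it lies on the way, in per cent of the stretch, is another measure. How high is the barrier at that transition state? The calculation gives a 22.9 kcal/mol barrier in electronic energy above the complex of the two partners at B3LYP-D3(BJ)/def2-SVP in the gas phase, set beside a 22.8 kcal/mol barrier in electronic energy above the complex of the two partners at ωB97M-V/def2-TZVP//B3LYP-D3(BJ)/def2-SVP in the gas phase. In the optimised transition state the reacting atoms form a ring of five atoms, and its shape is exo.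

Beyond the transition state, for C4-N5 and O1-C7, at 73% of the stretch of the path in which the bonds change the electronic energy at B3LYP-D3(BJ)/def2-SVP in the gas phase is 18.2 kcal/mol above the complex of the two partners, with C4-N5 at 1.95 Å (bond order 0.59), O1-C7 at 1.67 Å (0.74). The point at 73% of that stretch is not the path's end: its energy stands 25.3 kcal/mol above the minimum at the product end of the path. The step as a whole comes with a reaction energy of -7.1 kcal/mol in electronic energy between the minima at the two ends of the path at B3LYP-D3(BJ)/def2-SVP in the gas phase.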